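Pair to keep: `O=[C:3]1[CH:1]=[C:6](c2ccccc2)[C@@H:5]1Br>>O=[C:3]=[CH:1]/[C:6](c1ccccc1)=[CH:5]/Br` and `O=[C:3]1[CH:1]=[C:6](c2ccccc2)[C@H:5]1C1OCCO1>>O=[C:3]=[CH:1]/[C:6](c1ccccc1)=[CH:5]/C1OCCO1`. The pair shown is made of two reactions of a single class: each time, from left to right as drawn, an electrocyclic ring opening of a cyclobutenone to a vinylketene.

Same in both members: the left-hand side is a cyclobutenone, a four-membered all-carbon ring, and the right-hand side is an open chain with that ring gone. Round the ring on the left: C3 carries the carbonyl oxygen, C1 bears one hydrogen and is double-bonded to C6, C6 carries the phenyl ring, and C5 is bonded to both C6 and C3. The right-hand side is the vinylketene: the chain runs oxygen, C3, C1, C6, C5, with C3 double-bonded to the oxygen and to C1, and C6 double-bonded to C5.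

The bond changes are shared by both members. C3-C5 breaks. C3-C1 rises to a double bond. C6-C5 rises to a double bond. C1-C6 drops to a single bond. No pair of atoms is newly joined on the right-hand side.

The one changed group is the substituent on C5: a bromine atom in the bromo member, a 1,3-dioxolan-2-yl group in the 1,3-dioxolan-2-yl member. The latter is a five-membered ring of three carbons and two oxygens, attached through the carbon between the two oxygens. On the left-hand side the group sits directly on C5, one end of the breaking bond C3-C5. On the right-hand side it sits on C5 again, now the end of the chain, double-bonded to C6 and three bonds from C3.

The four reaction energies are electronic energies, computed at B3LYP-D3(BJ)/def2-SVP; for both members the reaction energy is taken between the reactant and the product, each at its lowest located minimum, right-hand side less left-hand side; in the solvent model no structure is relaxed again: reactants and products stand as optimised in the gas phase; reaction energies are ranked with their signs, the more negative being the lower, and not ranked at 1.0 kcal/mol or less apart. In the gas phase the bromo member shows a reaction energy of 2.9 kcal/mol, the 1,3-dioxolan-2-yl member one of 2.3 kcal/mol; with a difference of 0.6 kcal/mol no lower member is named. In a conductor-like polarizable continuum model of acetonitrile the reaction energy of the bromo member is 5.5 kcal/mol and that of the 1,3-dioxolan-2-yl member 4.1 kcal/mol, so that the 1,3-dioxolan-2-yl member lies 1.4 kcal/mol lower. The difference, the 1,3-dioxolan-2-yl member's reaction energy less the bromo member's, is what a formal exchange would cost or give: the 1,3-dioxolan-2-yl member's reaction forwards together with the bromo member's backwards. The bromo member's reaction energy shifts by +2.6 kcal/mol between the gas phase and the conductor-like model of acetonitrile; the 1,3-dioxolan-2-yl member's shifts by +1.8 kcal/mol: the difference goes from -0.6 kcal/mol to -1.4 kcal/mol, a change of 0.8 kcal/mol. The count for this class covers 275 pairs built from 256 reactions: a reaction energy shifts by 1.8 kcal/mol in the median, a difference by 0.5 kcal/mol (sizes only); eight in ten differences change by 1.0 kcal/mol at most; ranking is possible in the gas phase for 198 pairs: in the conductor-like model of acetonitrile the ranking comes out the same in 184, opposite in none, too close to call in 14; the pairs counted for the class include this pair. If a pair is a new one of this class, the difference in the gas phase is kept as the estimate in the conductor-like model of acetonitrile, with 1.0 kcal/mol either way covering eight cases out of ten; in 184 of the 198 ranked pairs the lower member stays the same; for a single reaction energy the median shift is 1.8 kcal/mol: at least twice a difference's 0.5 kcal/mol; what is measured is the change of medium, not the error of the continuum model. The rule, applied to this pair, misses by 0.8 kcal/mol, within the 1.0 kcal/mol allowed; in the gas phase no lower member can be named, while in the conductor-like model of acetonitrile the 1,3-dioxolan-2-yl member lies lower.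

How often such an estimate holds was counted on some computed cases of the class; for further cases it may hold less often.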